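`Clc1cccc(/[CH:7]=[S+:9]/[O-:6])c1.FC(F)(F)[C:5]#[CH:8]`

Let us start with what is on the board. On the left, C7 carries one hydrogen and a phenyl ring with chlorine at the meta position. C7 is double-bonded to S9, and S9 holds O6, with a formal plus on S9 and a formal minus on O6. The partner is a terminal alkyne: C5 carries the trifluoromethyl group and C8 carries a hydrogen.

We write the step out in full: `Clc1cccc(/[CH:7]=[S+:9]/[O-:6])c1.FC(F)(F)[C:5]#[CH:8]>>FC(F)(F)[C:5]1=[CH:8][O:6][S:9][C@@H:7]1c1cccc(Cl)c1`.

The step drawn here, read from left to right, is a 1,3-dipolar cycloaddition of a sulfine (a thiocarbonyl oxide) to an alkyne.

Two bonds form, C7-C5 and O6-C8. C7-S9 drops to a single bond, C5-C8 drops to a double bond, and a ring of five atoms closes through C5, C8, O6, S9 and C7.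

What would one expect from these structures alone? The forecaster reasoned that the aryl ring on C7 would spread the charge of the dipole and raise the barrier. It reasoned that an aryl group next to the trifluoromethyl group would add a further cost. The forecaster judged that a stiff alkyne would push the barrier up as well. For the overall energy, it expected pi bonds traded for sigma bonds to make the step clearly downhill. It also reasoned that the weak sulfur-oxygen and sulfur-carbon single bonds of the product would temper that gain.

Before we quote anything, we fix our convention: unless something else is named, an energy here is an electronic energy at ωB97M-V/def2-TZVP on geometries from B3LYP-D3(BJ)/def2-SVP in the gas phase, and a barrier is counted from the separated molecules. The calculation finds a barrier of 14.6 kcal/mol in electronic energy above the separated molecules at ωB97M-V/def2-TZVP//B3LYP-D3(BJ)/def2-SVP in the gas phase. The blind forecast of 18.0 kcal/mol for the barrier in electronic energy above the separated molecules at ωB97M-V/def2-TZVP//B3LYP-D3(BJ)/def2-SVP in the gas phase lies 3.4 kcal/mol over the calculated value.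

Now we walk along the kinds of energy for this one saddle point. With zero-point energy we have a barrier of 15.7 kcal/mol in electronic energy with zero-point energy above the separated molecules at ωB97M-V/def2-TZVP//B3LYP-D3(BJ)/def2-SVP in the gas phase. Enthalpy brings us to a barrier of 15.2 kcal/mol in enthalpy above the separated molecules at ωB97M-V/def2-TZVP//B3LYP-D3(BJ)/def2-SVP in the gas phase. Free energy comes next, with a barrier of 28.6 kcal/mol in free energy (harmonic, 1 atm) above the separated molecules at ωB97M-V/def2-TZVP//B3LYP-D3(BJ)/def2-SVP in the gas phase. Treating the low modes differently, we reach a barrier of 29.5 kcal/mol in free energy (low modes after Grimme, 1 atm) above the separated molecules at ωB97M-V/def2-TZVP//B3LYP-D3(BJ)/def2-SVP in the gas phase.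

The standard state says at which pressure or concentration the molecules are counted: a fixed pressure for a gas, a fixed molarity for a dissolved species. On the molar scale we write a barrier of 26.7 kcal/mol in free energy (harmonic, 1 M) above the separated molecules at ωB97M-V/def2-TZVP//B3LYP-D3(BJ)/def2-SVP in the gas phase. Its partner with the low modes treated after Grimme is a barrier of 27.6 kcal/mol in free energy (low modes after Grimme, 1 M) above the separated molecules at ωB97M-V/def2-TZVP//B3LYP-D3(BJ)/def2-SVP in the gas phase.

Next we keep the geometries and change the method. With the saddle point and the minima on both sides kept as optimised at B3LYP-D3(BJ)/def2-SVP, the barrier in electronic energy above the separated molecules in the gas phase comes to 4.5 kcal/mol at B3LYP-D3(BJ)/def2-SVP, 5.0 kcal/mol at B3LYP-D3(BJ)/6-31G(d), 17.7 kcal/mol at ωB97X-D/def2-TZVP and 14.6 kcal/mol at ωB97M-V/def2-TZVP. We then compare two of these with the geometry's own level. Set against B3LYP-D3(BJ)/def2-SVP, B3LYP-D3(BJ)/6-31G(d)//B3LYP-D3(BJ)/def2-SVP moves the barrier, counted from the separated molecules, by 0.5 kcal/mol, which counts as about the same, both in electronic energy in the gas phase. Set against B3LYP-D3(BJ)/def2-SVP, ωB97X-D/def2-TZVP//B3LYP-D3(BJ)/def2-SVP raises the barrier, counted from the separated molecules, by 13.2 kcal/mol, both in electronic energy in the gas phase.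

Solvent comes last on our list. Going from the gas phase to a conductor-like polarizable continuum model of toluene at B3LYP-D3(BJ)/def2-SVP, in electronic energy, raises the barrier, counted from the separated molecules, by 1.6 kcal/mol, and going from the gas phase to the SMD (solvation model based on density) continuum model of toluene at B3LYP-D3(BJ)/def2-SVP, in electronic energy, raises the barrier, counted from the separated molecules, by 1.4 kcal/mol. For the other medium, going from the gas phase to a conductor-like polarizable continuum model of acetonitrile at B3LYP-D3(BJ)/def2-SVP, in electronic energy, raises the barrier, counted from the separated molecules, by 3.1 kcal/mol, and going from the gas phase to the SMD (solvation model based on density) continuum model of acetonitrile at B3LYP-D3(BJ)/def2-SVP, in electronic energy, raises the barrier, counted from the separated molecules, by 2.2 kcal/mol.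

Where does the step lead? The two sides show a reaction energy in electronic energy between the separate, relaxed molecules of the two sides at ωB97M-V/def2-TZVP//B3LYP-D3(BJ)/def2-SVP in the gas phase that comes to -59.7 kcal/mol. The blind forecast of -33.0 kcal/mol for the reaction energy in electronic energy between the separate, relaxed molecules of the two sides at ωB97M-V/def2-TZVP//B3LYP-D3(BJ)/def2-SVP in the gas phase lies 26.7 kcal/mol over the calculated value. The path shows a reaction energy in electronic energy between the minima at the two ends of the path at ωB97M-V/def2-TZVP//B3LYP-D3(BJ)/def2-SVP in the gas phase that comes to -54.1 kcal/mol. We also note a reaction energy in electronic energy between the minima at the two ends of the path at B3LYP-D3(BJ)/def2-SVP in the gas phase that comes to -61.5 kcal/mol.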